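`c1ccc(O[C:1](/[CH:3]=[CH:4]\[CH:2]=[CH2:9])=[CH2:6])cc1>>c1ccc(O[C:1]2=[CH:3][CH:4]=[CH:2][CH2:9][CH2:6]2)cc1`

`C[Si](C)(C)C[C:1](/[CH:3]=[CH:4]\[CH:2]=[CH2:9])=[CH2:6]>>C[Si](C)(C)C[C:1]1=[CH:3][CH:4]=[CH:2][CH2:9][CH2:6]1`

One class holds both reactions shown: taken from left to right as drawn, either one is a 6 pi electrocyclic ring closure.

The single change between the two reactions is the group on C1: a phenoxy group in the phenoxy member, a (trimethylsilyl)methyl group in the (trimethylsilyl)methyl member. The left-hand side of each reaction is an open chain of six carbon atoms, running C6, C1, C3, C4, C2, C9, with three double bonds, and C6 and C9 are its methylene ends. The right-hand side is a six-membered carbocycle built from those same six atoms, with two double bonds in the ring. C9-C6 is the new bond, and it closes the ring. C3-C1 rises to a double bond, and C2-C4 rises to a double bond. C1-C6, C4-C3 and C9-C2 each drop to a single bond. The drawings show no pair of bonded atoms coming apart. On both sides the changed group stands on C1, an atom whose bonds change, and C1 is bonded to C6, one end of the new bond. In the phenoxy member, oxygen is the atom attached to C1, and it carries the phenyl ring. In the (trimethylsilyl)methyl member, a methylene carbon is the atom attached to C1, and it carries the silicon with its three methyl groups.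

Reactants and products keep the structures optimised at B3LYP-D3(BJ)/def2-SVP, at whichever level their energy is computed; both reaction energies are defined alike: the difference between the reactant and the product, each at its lowest located minimum, with the left-hand side subtracted; a difference of 1.0 kcal/mol or less is too close to call; above that, the lower reaction energy is the more negative or less positive one; only the level changes; the reaction energies stay electronic and in the gas phase.

At B3LYP-D3(BJ)/def2-SVP the reaction energy of the phenoxy member is -19.0 kcal/mol and that of the (trimethylsilyl)methyl member -22.1 kcal/mol; the difference comes to 3.1 kcal/mol, and the lower value belongs to the (trimethylsilyl)methyl member.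

At B3LYP-D3(BJ)/def2-TZVP the phenoxy member shows a reaction energy of -16.0 kcal/mol, the (trimethylsilyl)methyl member one of -18.4 kcal/mol: the (trimethylsilyl)methyl member is lower in reaction energy by 2.4 kcal/mol.

Subtracting the phenoxy member's reaction energy from the (trimethylsilyl)methyl member's gives the energy of a formal exchange: the (trimethylsilyl)methyl member's reaction forwards, the phenoxy member's backwards.

As the level changes, the phenoxy member's reaction energy shifts by +3.0 kcal/mol, the (trimethylsilyl)methyl member's by +3.7 kcal/mol; with its sign, the difference is -3.1 kcal/mol before and -2.4 kcal/mol after the change, 0.7 kcal/mol apart.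

The count for this class covers 108 pairs built from 88 reactions: a reaction energy shifts by 3.0 kcal/mol in the median, a difference by 0.5 kcal/mol (sizes only); eight in ten differences change by 0.8 kcal/mol at most; for the 81 pairs that can be ranked at B3LYP-D3(BJ)/def2-SVP, the ranking at B3LYP-D3(BJ)/def2-TZVP is the same in 63, reversed in none and too close to call in 18; this pair is part of that count.

Looking ahead to the next pair of this class, take the difference as it stands at B3LYP-D3(BJ)/def2-SVP and use that value at B3LYP-D3(BJ)/def2-TZVP: eight pairs out of ten stay within 0.8 kcal/mol; of the 81 ranked pairs the ranking survives in 63; the 0.5 kcal/mol of a difference compares with 3.0 kcal/mol for a reaction energy on its own: at least double; the 0.8 kcal/mol reflects how the differences scatter, not how accurate either level is.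

This pair's own difference changes by 0.7 kcal/mol between the two settings, within the rule's 0.8 kcal/mol; the ranking is the same both times: the (trimethylsilyl)methyl member lies lower at B3LYP-D3(BJ)/def2-SVP and at B3LYP-D3(BJ)/def2-TZVP.

How often such an estimate holds was counted on some computed cases of the class; for further cases it may hold less often.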